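`CC(C)C[S:7][O:5][CH2:3][C:4]#[CH:1]`

Two bonds to track: C1-S7 is new and C3-O5 is gone in the step as drawn, `CC(C)C[S:7][O:5][CH2:3][C:4]#[CH:1]>>CC(C)C[S@:7]([CH:1]=[C:4]=[CH2:3])=[O:5]`. As drawn, from left to right, this step is a [2,3]-sigmatropic rearrangement of a propargylic sulfenate to an allenyl sulfoxide. The left side is the sulfenate: S7 is a divalent sulfur holding an isobutyl group and O5, and O5 holds the propargylic chain through its methylene carbon C3. C3 is singly bonded to C4, and C4 is triply bonded to C1, an alkyne end carrying one hydrogen. The right side is the allenyl sulfoxide: S7 holds the isobutyl group, C1 and O5. O5-S7 is drawn as a double bond here. C1-C4 is drawn double, and C4-C3 is drawn double too, with C3 now a methylene end and C4 the allene carbon between them. S7 is drawn as a stereocentre with one configuration. One set of geometries, optimised at B3LYP-D3(BJ)/def2-SVP, serves both levels; the energies are electronic, in the gas phase; reaction energies are differences between the reactant and the product, each at its lowest located minimum. From B3LYP-D3(BJ)/def2-SVP to B3LYP-D3(BJ)/def2-TZVP this step's reaction energy goes from 4.7 kcal/mol to -8.9 kcal/mol: the reaction energy shifts by -13.6 kcal/mol; so the reaction energy changes sign with the level. Among the 89 steps counted for this class, the shift has a median of -11.8 kcal/mol, eight of ten from -12.8 kcal/mol to -11.3 kcal/mol; this step is among those counted and lies under that span. For a further step in this class, the estimate of the reaction energy at B3LYP-D3(BJ)/def2-TZVP is the value at B3LYP-D3(BJ)/def2-SVP less 11.8 kcal/mol; the margin is 1.0 kcal/mol, that span's farthest reach from its median; such a margin covers the move from one level to the other and says nothing of the error left at the second. Applied to this step, the rule turns 4.7 kcal/mol into -7.1 kcal/mol (less 11.8 kcal/mol); at B3LYP-D3(BJ)/def2-TZVP the calculation gives -8.9 kcal/mol; 1.8 kcal/mol apart, outside the margin.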